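A: How high is the barrier for this nickel step?

B: First the drawing: `[Ni:2](<-[P:5](c1ccccc1-c1ccccc1)(C(C)(C)C)C(C)(C)C)([CH2:3][CH2:1]c1cn(C(C)=O)c([nH]c1=O)=O)[Cl:4]>>[NiH:2]<-1(<-[CH2:3]=[CH:1]1c1cn(C(C)=O)c([nH]c1=O)=O)(<-[P:5](c1ccccc1-c1ccccc1)(C(C)(C)C)C(C)(C)C)[Cl:4]`

A: What happens there?

B: What happens here is the loss of a beta hydrogen from a nickel alkyl to the metal.

A: Where do the figures come from?

B: A neural network potential named OrbMol v2 supplied the geometries and energies.

A: How do I read the marks around the metal?

B: Arrows in the drawing mark ligand atoms that lend electrons to the metal, and arrows from neighbouring carbons stand together for one side-on hold.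

A: What sits on the metal?

B: The ligands on Ni2 at the start include a biphenylyl di-tert-butylphosphine and chloride. A two-carbon chain also sits there, attached through C3, and C1 carries a uracil-like ring with an acetyl group on a ring nitrogen. Though it is not drawn, at the start H1 and C1 are already held by Ni2, an agostic contact. In the drawing Ni2-H1 forms while C1-H1 breaks. At the start C3 stands across Ni2 from P5, at the end the former H1 from Cl4; forms with the ligands rearranged were not examined. The complex was taken as a singlet throughout.

B: The forecaster had the drawing, the type of step and a note on the start, and no number. It reasoned that the agostic start needed no costly rotation or opening of a site, with the metal simply sliding H1 onto itself while C3 and C1 became a bound alkene. It judged the nickel, with so few true ligands, electron-poor and compact, the chloride a weak donor that kept it hungry for hydride, and the phosphine with its biphenyl arm a guard that held the complex low-coordinate. As P5 lay opposite C3, it placed the incoming hydride roughly opposite chloride, a reasonable site away from the phosphine. It thought the electron-poor, acyl-bearing ring on C1 made hydride loss slightly harder, helped modestly by conjugating with the forming alkene and added some strain, effects that nearly cancelled. It still charged some cost for leaving a stabilised agostic resting point, and it settled on a small barrier. It pictured a saddle late in hydrogen transfer, with Ni2-H1 only slightly longer than in a finished nickel hydride.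

A: What stands behind the calculation?

B: OrbMol v2 approximates ωB97M-V in def2-TZVPD.

A: And the height?

B: Gas-phase electronic energy is meant, counted from the starting form; a small network trained on related steps at ωB97M-V/def2-TZVPD corrected each electronic energy. The step carries a 4.4 kcal/mol barrier. One starting conformer underlies the barrier.

A: And the forecast?

B: For the barrier the guess came to 6.5 kcal/mol, 2.1 kcal/mol too high. The end lies at 0.5 kcal/mol against the start, which counts as level. The electronic energies include no zero-point energy, while a hydrogen moves in this step.

A: Where does the hydrogen sit along the way?

B: At the outset Ni2-H1 is 1.62 Å, at the top 1.42 Å, at the finish 1.41 Å. For Ni2-H1 at the saddle the guess was 1.47 Å, 0.05 Å too long. C1-H1 is 1.20 Å at the outset. No length is given for C1-H1 in the transition state, where the method is less certain.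

A: And the other bonds?

B: Ni2-C1 is 2.13 Å at the outset. At the outset Ni2-C3 is 1.88 Å, at the top 2.04 Å. At the top C3-C1 stands at 1.39 Å; it is 1.47 Å at the outset and 1.36 Å at the finish. Ni2-P5 is 2.33 Å at the outset, 2.22 Å at the top and 2.21 Å at the finish. Ni2-Cl4 moves from 2.20 Å at the outset to 2.25 Å at the top and to 2.28 Å at the finish.

A: What does all this cover?

B: This is one step of the cycle, from a complex treated as already formed.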